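`[Cl:8][C:5][Cl:2].CC(C)(C)[C:4]#[CH:9]`

Notes to self, carbene plus alkyne. Two chlorines, Cl2 and Cl8, sit on C5, and they are all that C5 carries in `Cl[C]Cl`: one carbon, two bonds, no hydrogen. In `[CH:9]#[C:4]C(C)(C)C` the tert-butyl group sits on C4, joined through its central carbon, and C9 bears a single hydrogen. The triple bond C4-C9 therefore has two unlike ends: one end is a terminal carbon with its hydrogen, and the other is a carbon with no hydrogen next to the tert-butyl group. The whole step as drawn: `[Cl:8][C:5][Cl:2].CC(C)(C)[C:4]#[CH:9]>>CC(C)(C)[C:4]1=[CH:9][C@@:5]1([Cl:8])[Cl:2]`. As drawn, from left to right, this step is an addition of a singlet carbene to an alkyne (a cyclopropene forms).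

Now the bonds. Both new bonds go to C5: C5-C9 forms to the carbon with the hydrogen, and C5-C4 forms to the carbon with the tert-butyl group. C4-C9 drops to a double bond. Nothing leaves in this drawing: every atom of the two reactants is present in the product, the hydrogen stays on C9, and the three methyl groups of the tert-butyl group take no part in the bond changes. What is new in `CC(C)(C)[C:4]1=[CH:9][C:5]1([Cl:8])[Cl:2]` is a three-membered ring of C4, C5 and C9. C5 is now a saturated ring carbon bearing both chlorines, with four single bonds where the carbene drawing had two. C4 and C9 are the two doubly bonded ring carbons, still bearing the tert-butyl group and the hydrogen.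

Geometries from B3LYP-D3(BJ)/def2-SVP; on them electronic energies in the gas phase, barriers from the complex of the two partners. Counted from the separated molecules this step's barrier at M06-2X/def2-TZVP is 1.2 kcal/mol: the two first bind to a complex 3.7 kcal/mol below them, and it is from that complex that the climb to the saddle point starts; so the barriers here count from it. This step's barrier reads 4.9 kcal/mol at M06-2X/def2-TZVP and 5.7 kcal/mol at ωB97M-V/def2-TZVP, a move by +0.8 kcal/mol. That move has a median of +0.9 kcal/mol in its class (111 steps computed alike) and runs from +0.4 kcal/mol to +1.6 kcal/mol in eight of ten: this step lies inside that span. In eight of ten or more of these steps the class's median, added to the barrier at M06-2X/def2-TZVP, gave the barrier at ωB97M-V/def2-TZVP to within 0.7 kcal/mol: on a next step of the class computed alike allow for that much. For this step the sum is 5.8 kcal/mol and the barrier at ωB97M-V/def2-TZVP 5.7 kcal/mol: 0.1 kcal/mol apart, within the allowance; with nothing added the two barriers lie 0.8 kcal/mol apart; this step is itself among the 111 steps counted.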